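A: Start with the drawn reactant, `C[C@@H]1[C@H](O)[CH2:8][O:6]1`. It is a four-membered ring holding one oxygen, O6. C8 is a methylene carbon bonded to O6 on one side and to the ring carbon that bears the hydroxyl group on the other. The remaining ring carbon carries a methyl group and is also bonded to O6.

B: And the reacting hydrogens?

A: H8a and H8b both sit on C8. In the products, `C[C@@H]1[C@H](O)[C-:8]=[O+:6]1` and `[H][H]`, they have left as dihydrogen. C8-H8a breaks, C8-H8b breaks, and H8a-H8b forms.

B: What is left at C8?

A: As drawn, C8 has a formal negative charge and O6 a formal positive one, and O6-C8 rises to a double bond. The four-membered ring, the hydroxyl group and the methyl group are drawn unchanged.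

B: What do the reacting atoms look like at the saddle point?

A: C8, H8a and H8b form a three-membered ring there. O6-C8 lies outside that ring.

B: Where does the geometry come from?

A: The saddle point and the minima on both sides of it were optimised at B3LYP-D3(BJ)/def2-SVP in the gas phase. Every other level is a single point on those structures.

B: Then my questions are these. How high is the barrier for taking both hydrogens off one carbon? And by how much does that number differ when the level is changed?

A: The convention comes before any number: what follows is electronic energy at B3LYP-D3(BJ)/def2-SVP in the gas phase wherever nothing else is named, with each barrier counted from the minimum at the reactant end of the path.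

B: Give me the shifts before the barriers. Begin with the level that differs from the geometry's own only in the dispersion term.

A: In the calculation, going from B3LYP-D3(BJ)/def2-SVP to B3LYP/def2-SVP//B3LYP-D3(BJ)/def2-SVP, in electronic energy in the gas phase, moves the barrier, counted from the minimum at the reactant end of the path, by 1.0 kcal/mol, which counts as about the same.

B: Next, the two levels with the other basis set.

A: For one of them, going from B3LYP-D3(BJ)/def2-SVP to M06-2X/def2-TZVP//B3LYP-D3(BJ)/def2-SVP, in electronic energy in the gas phase, raises the barrier, counted from the minimum at the reactant end of the path, by 7.4 kcal/mol.

B: And for the other?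

A: There, going from B3LYP-D3(BJ)/def2-SVP to ωB97M-V/def2-TZVP//B3LYP-D3(BJ)/def2-SVP, in electronic energy in the gas phase, raises the barrier, counted from the minimum at the reactant end of the path, by 4.6 kcal/mol.

B: Now the barriers themselves, in the same order of levels.

A: For this loss of dihydrogen from C8, the barrier in electronic energy above the minimum at the reactant end of the path in the gas phase, always with the saddle point and the minima on both sides as optimised at B3LYP-D3(BJ)/def2-SVP, comes to 85.7 kcal/mol at B3LYP-D3(BJ)/def2-SVP, 86.6 kcal/mol at B3LYP/def2-SVP, 93.1 kcal/mol at M06-2X/def2-TZVP and 90.2 kcal/mol at ωB97M-V/def2-TZVP.

B: That leaves the energy of the product side. Where do the minima at the two ends stand relative to each other at the geometry's own level?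

A: The computed path ends with a 76.7 kcal/mol reaction energy in electronic energy between the minima at the two ends of the path at B3LYP-D3(BJ)/def2-SVP in the gas phase.

B: And without the dispersion term?

A: The single points yield a 76.5 kcal/mol reaction energy in electronic energy between the minima at the two ends of the path at B3LYP/def2-SVP//B3LYP-D3(BJ)/def2-SVP in the gas phase.

B: Then the remaining two levels, as before.

A: One of them has a 76.0 kcal/mol reaction energy in electronic energy between the minima at the two ends of the path at M06-2X/def2-TZVP//B3LYP-D3(BJ)/def2-SVP in the gas phase.

B: And the final one?

A: Its single points come out as a 74.1 kcal/mol reaction energy in electronic energy between the minima at the two ends of the path at ωB97M-V/def2-TZVP//B3LYP-D3(BJ)/def2-SVP in the gas phase.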